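Which groups sit on the reacting atoms? Take the methoxy member as drawn: `CO[C@@:7]12[CH:1]=[CH:2][C@@H:9]([O:8][C:5]1=O)[C:11](OC)=[CH:4]2>>CO[c:7]1[cH:1][cH:2][cH:9][c:11](OC)[cH:4]1.O=[C:5]=[O:8]`. C7 carries a methoxy group and is bonded to the lactone carbonyl carbon C5. C9 carries a hydrogen and is bonded to the ring oxygen O8. C11 stands next to C9 and carries the group that varies. C11 is doubly bonded to C4, and C1 is doubly bonded to C2.

What happens to these atoms? Two bonds break in every member, C7-C5 and C9-O8. Carbon dioxide leaves with C5 and O8. The six carbons C7, C1, C2, C9, C11 and C4 end up as a benzene ring, with the methoxy group of C7 still in place and the varied group still on C11. For the methoxy member the ring product is `COc1cccc(OC)c1`.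

What differs from member to member? Only the group on C11, as the four reactants show: the methoxy member `CO[C:11]1=[CH:4][C@:7]2(OC)[CH:1]=[CH:2][C@H:9]1[O:8][C:5]2=O`, the 2-thienyl member `CO[C@:7]12[CH:1]=[CH:2][C@H:9]([O:8][C:5]1=O)[C:11](c1cccs1)=[CH:4]2`, the trifluoromethyl member `CO[C@@:7]12[CH:1]=[CH:2][C@@H:9]([O:8][C:5]1=O)[C:11](C(F)(F)F)=[CH:4]2` and the methylthio member `CO[C@@:7]12[CH:1]=[CH:2][C@@H:9]([O:8][C:5]1=O)[C:11](SC)=[CH:4]2`. The methoxy and methylthio groups are attached to C11 through a heteroatom, oxygen in one and sulfur in the other. The 2-thienyl and trifluoromethyl groups are attached through carbon, a ring carbon in one and a carbon bearing three fluorines in the other.

What should that group do to the barrier? The forecaster reasoned that a donating group on C11 would feed density into the forming ring and would ease the partial positive character around C9 and C4. The forecaster expected the lowest barrier for the methoxy group because it judged that group the strongest pi donor. The methylthio group should come next because the forecaster judged it a polarizable net donor. The 2-thienyl group should sit third because the forecaster judged it a mild donor that extends conjugation. The forecaster expected the highest barrier for the trifluoromethyl group because it thought that group would pull density out of the forming ring.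

What follows is electronic energy at ωB97M-V/def2-TZVP on geometries from B3LYP-D3(BJ)/def2-SVP in the gas phase wherever nothing else is named, with each barrier counted from the reactant at its lowest located minimum. Now the barriers. The blind forecast that the barriers would rise in the order the methoxy member, the methylthio member, the 2-thienyl member and the trifluoromethyl member does not hold: in rising order of the barrier in electronic energy above the reactant at its lowest located minimum at ωB97M-V/def2-TZVP//B3LYP-D3(BJ)/def2-SVP in the gas phase: the trifluoromethyl member, 17.5 kcal/mol, and the 2-thienyl member, 18.5 kcal/mol, about the same; the methoxy member, 19.8 kcal/mol, and the methylthio member, 19.8 kcal/mol, about the same. The series spans a range of 2.3 kcal/mol between the lowest and the highest value of the barrier in electronic energy above the reactant at its lowest located minimum at ωB97M-V/def2-TZVP//B3LYP-D3(BJ)/def2-SVP in the gas phase in the series. On the method that supplied the geometries, the series spans a range of 2.0 kcal/mol between the lowest and the highest value of the barrier in electronic energy above the reactant at its lowest located minimum at B3LYP-D3(BJ)/def2-SVP in the gas phase in the series.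

Now the reaction energies. In rising order of the reaction energy in electronic energy between the separate, relaxed molecules of the two sides at ωB97M-V/def2-TZVP//B3LYP-D3(BJ)/def2-SVP in the gas phase: the trifluoromethyl member, -49.8 kcal/mol; the methoxy member, -47.8 kcal/mol, and the 2-thienyl member, -47.7 kcal/mol, about the same; the methylthio member, -46.5 kcal/mol. Does the reaction energy go along with the barrier here? Among the four members, in every pair that differs in both, the lower barrier in electronic energy above the reactant at its lowest located minimum at ωB97M-V/def2-TZVP//B3LYP-D3(BJ)/def2-SVP in the gas phase goes with the lower reaction energy between the separate, relaxed molecules of the two sides; in one further pair the barrier differs though the reaction energy does not.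

Turn now to the transition state. Charges are IAO charges and bond orders are Wiberg bond orders in the IAO basis, at B3LYP-D3(BJ)/def2-SVP. Where does it stand on the path? The transition state is early in all four members.

How long is the carbon-oxygen bond that is being lost? The calculation has C9-O8 at 1.87 Å at the transition state of the methoxy member and C9-O8 at 1.85 Å at the transition state of the 2-thienyl member. The remaining two members have C9-O8 at 1.83 Å at the transition state of the trifluoromethyl member and C9-O8 at 1.86 Å at the transition state of the methylthio member.

How far have the two breaking bonds come in bond order? C7-C5 stands at 32% of its change in bond order at the transition state of the methoxy member, and C9-O8 stands at 45% of its change in bond order. C7-C5 stands at 35% of its change in bond order at the transition state of the trifluoromethyl member, and C9-O8 stands at 43% of its change in bond order.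

One atom remains to compare across the members: O8, which leaves with the carbon dioxide. The optimised structures give a charge of -0.38 e on O8 at the transition state of the methoxy member and a charge of -0.37 e on O8 at the transition state of the 2-thienyl member. The remaining two give a charge of -0.36 e on O8 at the transition state of the trifluoromethyl member and a charge of -0.38 e on O8 at the transition state of the methylthio member.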